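`[CH:7]#[N+:9][CH2-:6].CO[CH:3]=[CH2:1]`

Which quantity changes along with the barrier from member to member when the group on C3 is varied across twelve additions of one partner to a substituted alkene?

The methoxy member shows what is drawn for all twelve: `[CH:7]#[N+:9][CH2-:6].CO[CH:3]=[CH2:1]>>CO[C@@H:3]1[CH:7]=[N:9][CH2:6][CH2:1]1`. One partner, `[CH:7]#[N+:9][CH2-:6]`, is the same throughout. In it C7 is a carbon with one hydrogen, triple-bonded to N9, N9 bears a formal positive charge, and C6 is a methylene carbon with a formal negative charge. The other partner, `CO[CH:3]=[CH2:1]`, holds the double bond C3-C1. C1 is an unsubstituted methylene end in every member, and C3 carries one hydrogen and the group that varies. The drawing has two bonds forming: C7-C3 forms and C6-C1 forms, while C3-C1 drops to a single bond and C7-N9 drops to a double bond. The product, `CO[C@@H]1C=NCC1`, holds a five-membered ring of four carbons and one nitrogen, with a carbon-nitrogen double bond in it, and every member closes that same ring.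

What differs is the atom bound to C3 and what stands behind that atom. In four members it is oxygen: methoxy, trimethylsiloxy as in `[CH2:1]=[CH:3]O[Si](C)(C)C`, and two whose oxygen also bears a carbonyl carbon, acetoxy and methoxycarbonyloxy as in `[CH2:1]=[CH:3]OC(=O)OC`. In two members it is a carbonyl carbon: trifluoroacetyl, `[CH2:1]=[CH:3]C(=O)C(F)(F)F`, and methylcarbamoyl, `[CH2:1]=[CH:3]C(=O)NC`. The transition states of these two members have the s-cis shape: the carbonyl oxygen lies on the same side of its bond to C3 as the double bond C3-C1. In pentafluoroethyl, `C=CC(F)(F)C(F)(F)F`, the attached atom is a carbon with two fluorines. In cyclopropyl and cyclobutyl it is a ring carbon with one hydrogen. In cyanomethyl, allyl and benzyl it is a methylene carbon, which carries the cyano group, a further double bond and a benzene ring.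

How high is the barrier in each of these groups? Energies come next, and unless the sentence names something else, read every energy as electronic energy at ωB97M-V/def2-TZVP on geometries from B3LYP-D3(BJ)/def2-SVP in the gas phase and every barrier as measured from the separated molecules. Among the groups bound through oxygen, the highest barrier in electronic energy above the separated molecules at ωB97M-V/def2-TZVP//B3LYP-D3(BJ)/def2-SVP in the gas phase in the series is 11.5 kcal/mol, for the methoxy member. With silicon on the oxygen, the calculation has a 10.1 kcal/mol barrier in electronic energy above the separated molecules at ωB97M-V/def2-TZVP//B3LYP-D3(BJ)/def2-SVP in the gas phase for the trimethylsiloxy member. With a carbonyl carbon on the oxygen, the barrier in electronic energy above the separated molecules at ωB97M-V/def2-TZVP//B3LYP-D3(BJ)/def2-SVP in the gas phase for the methoxycarbonyloxy member, 7.1 kcal/mol, and that for the acetoxy member, 7.2 kcal/mol, are about the same. Turning to a carbonyl carbon on C3, the lowest barrier in electronic energy above the separated molecules at ωB97M-V/def2-TZVP//B3LYP-D3(BJ)/def2-SVP in the gas phase in the series is -2.6 kcal/mol, for the trifluoroacetyl member. The methylcarbamoyl member stands beside a ring group: the barrier in electronic energy above the separated molecules at ωB97M-V/def2-TZVP//B3LYP-D3(BJ)/def2-SVP in the gas phase for the cyclopropyl member, 8.5 kcal/mol, is higher than that for the methylcarbamoyl member, 2.6 kcal/mol. The cyclobutyl member stands beside the pentafluoroethyl member: the barrier in electronic energy above the separated molecules at ωB97M-V/def2-TZVP//B3LYP-D3(BJ)/def2-SVP in the gas phase for the pentafluoroethyl member, 2.0 kcal/mol, is lower than that for the cyclobutyl member, 7.0 kcal/mol. Two of the three groups with a methylene carbon on C3 stand side by side: the barrier in electronic energy above the separated molecules at ωB97M-V/def2-TZVP//B3LYP-D3(BJ)/def2-SVP in the gas phase for the allyl member, 8.2 kcal/mol, is higher than that for the cyanomethyl member, 5.0 kcal/mol. The third, benzyl, comes with a 7.2 kcal/mol barrier in electronic energy above the separated molecules at ωB97M-V/def2-TZVP//B3LYP-D3(BJ)/def2-SVP in the gas phase for the benzyl member. The series covers a range of 14.1 kcal/mol between the lowest and the highest value of the barrier in electronic energy above the separated molecules at ωB97M-V/def2-TZVP//B3LYP-D3(BJ)/def2-SVP in the gas phase in the series.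

Charges and the progress of bonds come next, and the charges are IAO charges and the bond orders are of Wiberg's kind, in the IAO basis, at B3LYP-D3(BJ)/def2-SVP. How far have the two new bonds come at the saddle point? The transition state is early in all twelve members. C7-C3 has covered 25% of the way to its product bond order at the transition state of the methoxy member, and C6-C1 has covered 29% of the way to its product bond order. C6-C1 and C7-C3 are about equally far along at the transition state of the methoxy member. Put the same question to the trifluoroacetyl member: C7-C3 has covered 13% of the way to its product bond order at the transition state of the trifluoroacetyl member, and C6-C1 has covered 26% of the way to its product bond order.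

The charge on C3 comes next, at the atom that carries the group. In rising order of the charge on C3 at the transition state: the trifluoroacetyl member, -0.21 e, and the methylcarbamoyl member, -0.20 e, and the pentafluoroethyl member, -0.20 e, about the same; the cyanomethyl member, -0.14 e, and the benzyl member, -0.13 e, and the cyclobutyl member, -0.13 e, and the allyl member, -0.12 e, and the cyclopropyl member, -0.12 e, about the same; the acetoxy member, 0.04 e, and the methoxycarbonyloxy member, 0.04 e, about the same; the methoxy member, 0.07 e, and the trimethylsiloxy member, 0.08 e, about the same. Does the charge on C3 at the transition state go along with the barrier?

Among the twelve members, in forty-three of the forty-six pairs that differ in both, the lower barrier in electronic energy above the separated molecules at ωB97M-V/def2-TZVP//B3LYP-D3(BJ)/def2-SVP in the gas phase goes with the more negative charge on C3 at the transition state, in the other three with the more positive; in ten further pairs the barrier differs though that charge does not.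

The next atom to ask about is C1, the methylene end of the alkene. With plain oxygen groups on C3, the calculation has -0.39 e on C1 at the transition state of the methoxy member and -0.39 e on C1 at the transition state of the trimethylsiloxy member. With a carbonyl carbon on that oxygen, it has -0.35 e on C1 at the transition state of the acetoxy member and -0.35 e on C1 at the transition state of the methoxycarbonyloxy member. The two ring groups show -0.33 e on C1 at the transition state of the cyclopropyl member and -0.33 e on C1 at the transition state of the cyclobutyl member. The groups with a methylene carbon show -0.33 e on C1 at the transition state of the benzyl member, -0.32 e on C1 at the transition state of the cyanomethyl member and -0.32 e on C1 at the transition state of the allyl member. The remaining three show -0.30 e on C1 at the transition state of the pentafluoroethyl member, -0.28 e on C1 at the transition state of the methylcarbamoyl member and -0.26 e on C1 at the transition state of the trifluoroacetyl member. Does the charge on C1 at the transition state go along with the barrier?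

Among the twelve members, in forty-two of the forty-three pairs that differ in both, the lower barrier in electronic energy above the separated molecules at ωB97M-V/def2-TZVP//B3LYP-D3(BJ)/def2-SVP in the gas phase goes with the less negative charge on C1 at the transition state, in the other one with the more negative; in thirteen further pairs the barrier differs though that charge does not.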